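Take `C[Si:9](C)(C)[N:6]1CC[C@@H](C(F)(F)F)[C:5]1=[O:1]>>C[Si:9](C)(C)[O:1][C:5]1=[N:6]CC[C@H]1C(F)(F)F`: Si9-O1 forms and Si9-N6 breaks, and the trimethylsilyl group moves from N6 to O1 within one molecule. The starting molecule is a cyclic amide with a five-membered ring of four carbons and one nitrogen, and the ring nitrogen carries a silicon atom with three methyl groups. N6 has three neighbours: Si9, the carbonyl carbon C5 and a ring methylene group. C5 holds O1 as its carbonyl oxygen, and O1 has no other neighbour. The other ring neighbour of C5 is a carbon with one hydrogen and a trifluoromethyl group, so the trifluoromethyl group stands one atom away from the carbonyl carbon. That carbon is a stereocentre. Two methylene groups lead from it back to N6. In the product, silicon sits on O1, C5-O1 drops to a single bond and N6-C5 rises to a double bond. N6 now bears no silicon, and its only neighbours are C5 and the ring methylene group.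

Of this reaction's class 31 reactions are computed by us and summarised on a card (the numbers of one class's reactions, counted together); each is, as drawn, a 1,3-shift of a silyl group from nitrogen to oxygen; all of them start from a carboxamide with a silyl group on nitrogen; in all they have 12 to 18 non-hydrogen atoms. Electronic energies throughout, at ωB97M-V/def2-TZVP//B3LYP-D3(BJ)/def2-SVP in the gas phase; barriers are measured from the minimum at the reactant end of the path. The card's barriers have a median of 18.5 kcal/mol; eight of ten lie between 12.9 kcal/mol and 20.1 kcal/mol. On its own members, one left out at a time, the card's estimate errs by 2.6 kcal/mol on the mean and stays within two kcal/mol for 55% of them. Without this reaction in the count the card's median, its estimate, is 18.3 kcal/mol. For this reaction the calculation gives a barrier of 25.1 kcal/mol. Against the card's middle eight tenths this barrier lies over the span's upper end. By 6.8 kcal/mol the estimate is too low: a miss larger than the card's mean error, 2.6 kcal/mol. At the saddle point, Si9-O1 spans 1.99 Å to 2.06 Å over the card's middle eight tenths, is estimated at 2.04 Å and calculated at 2.05 Å; Si9-N6 spans 2.02 Å to 2.11 Å over the card's middle eight tenths, is estimated at 2.08 Å and calculated at 2.09 Å.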